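Start with what the forecaster could see, and what stayed hidden. It had the two drawn molecules, the product, the list of bonds that change, the method and the medium. It had no energy, no length and no bond order. You are in the same position for the next few minutes, so look at the drawings with me.

Here is the reaction with its labels: `N#C[C:1]#[N+:2][O-:5].CC[C:3](C=O)=[CH2:4]>>CC[C@@:3]1(C=O)[C:1](C#N)=[N:2][O:5][CH2:4]1`. Who is who? Partner A is `N#C[C:1]#[N+:2][O-:5]`, which bears C1, N2 and O5, and partner B is `[CH2:4]=[C:3](C=O)CC`, which bears C3 and C4. In partner A, C1 carries a cyano group and is drawn with a triple bond to N2, which bears the formal positive charge, and O5 bears the formal negative charge. In partner B, C3 carries an ethyl group and an aldehyde group, and C4 is a plain methylene end. What must happen to reach the product? C1-C3 forms and O5-C4 forms, so a ring of five atoms closes. In the product C3 has four carbon neighbours.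

Now the reasoning from the drawings alone. The forecaster reasoned that the cyano group and the aldehyde group both pull the frontier orbitals of their molecules down. It thought that two partners of this kind would be a poor orbital match, so the barrier should sit somewhat above that of a plain alkene with such a three-atom partner. The forecaster argued that the fully substituted carbon would add a further cost at the carbon-carbon bond. It also thought the s-cis arrangement of the enal would push the barrier up a little. For the geometry, the forecaster pictured the carbon-carbon bond as the stronger interaction, and it expected that contact to be the tighter of the two. The oxygen-carbon contact should then be the longer one. Finally, the forecaster assumed a strong release of energy, so the saddle point should come early on the path.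

That is all one can do without a computer. What does the optimised saddle point look like? Its reacting atoms form a ring of five atoms, with the aldehyde's carbonyl group s-cis to the reacting C3-C4 double bond. Take the carbon-carbon contact to begin with: the structure has a C1-C3 distance of 2.28 Å at the transition state. On that contact, the forecast of 2.20 Å for C1-C3 was 0.08 Å too short, which counts as a hit. And the other end of the ring? There you find an O5-C4 distance of 2.23 Å. The forecast of 2.50 Å for O5-C4 was 0.27 Å too long.

Lengths tell you where the atoms stand; how much bonding is already there? A word on conventions is needed here: the charges are IAO charges and the bond orders are of Wiberg's kind, in the IAO basis, at B3LYP-D3(BJ)/def2-SVP. With that fixed, the bond order of C1-C3 at the transition state, 0.25, and that of O5-C4, 0.26, are about the same. Counted as shares of the whole change, C1-C3 has made 26% of its change in bond order at the transition state, and O5-C4 has made 28% of its change in bond order. The calculation also assigns a synchronicity of 0.97 at the transition state. Where on the path does that put the saddle point? The blind forecast that the transition state would be early holds: this is an early transition state.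

Now you need energies, and for those a convention as well: what follows is electronic energy at ωB97M-V/def2-TZVP on geometries from B3LYP-D3(BJ)/def2-SVP in the gas phase wherever nothing else is named, with each barrier counted from the separated molecules. Begin with the far end of the path, where the ring is closed, and you get a reaction energy in electronic energy between the separate, relaxed molecules of the two sides at ωB97M-V/def2-TZVP//B3LYP-D3(BJ)/def2-SVP in the gas phase that comes to -46.1 kcal/mol. How is the climb built up? You can split it into what each partner pays to take its saddle-point shape and what the two get back from each other: the 20.2 kcal/mol of electronic energy to distort partner A, the 7.4 kcal/mol of electronic energy to distort partner B and the electronic interaction energy of -14.9 kcal/mol between them add up to the barrier of 12.7 kcal/mol in electronic energy above the separated molecules at B3LYP-D3(BJ)/def2-SVP in the gas phase. Which partner pays what is worth a second look, and the electronic distortion energy of partner B at B3LYP-D3(BJ)/def2-SVP in the gas phase, 7.4 kcal/mol, is smaller than that of partner A, 20.2 kcal/mol. How high is the climb with the energy method of our convention? The computed answer is a barrier in electronic energy above the separated molecules at ωB97M-V/def2-TZVP//B3LYP-D3(BJ)/def2-SVP in the gas phase that comes to 16.0 kcal/mol. For this height, the blind forecast of 13.0 kcal/mol for the barrier in electronic energy above the separated molecules at ωB97M-V/def2-TZVP//B3LYP-D3(BJ)/def2-SVP in the gas phase was 3.0 kcal/mol too low.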